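Look first at what sits around the reacting atoms in `c1(Cl)ccc(-c2c3CCC[C@H](NC(=O)CC)c3c[n:6]c2)c(F)c1.[CH3:4][Cl:8]>>N(C(CC)=O)[C@@H]1c2c(CCC1)c(-c1c(F)cc(cc1)Cl)c[n+:6]([CH3:4])c2.[Cl-:8]`. N6 is the ring nitrogen of the substrate, in a six-membered ring, and each of its two ring neighbours is a carbon bearing one hydrogen. One atom further out, a ring carbon on one side carries the aryl group with its chlorine and fluorine, and a ring carbon on the other side belongs to the fused saturated ring that holds the amide. In the chloromethane, C4 carries three hydrogens and Cl8. N6-C4 forms and C4-Cl8 breaks, and the two neutral reactants give a positively charged ring and a chloride ion. As drawn, the step is a substitution of halide by a pyridine-type ring nitrogen.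

The forecaster reasoned that two neutral molecules would have to pay for separating their charges with nothing around them to help. The forecaster pictured a late transition state with a stretched carbon-chlorine bond and a fairly short forming bond from N6 to C4. The forecaster judged that the ring substituents should shift the donor strength of N6 only slightly. The forecaster assumed that joining two molecules into one should add an entropy cost on top of the electronic barrier.

How far apart are the atoms at the transition state? The calculation has 1.88 Å for N6-C4 and 2.36 Å for C4-Cl8 at the saddle. The guess of 1.93 Å for N6-C4 is 0.05 Å longer than the calculated value. The guess of 2.42 Å for C4-Cl8 is 0.06 Å longer than the calculated value. For comparison, the reactant side shows a C4-Cl8 separation of 1.79 Å at the path's reactant end, and the product side shows N6-C4 at 1.47 Å at the path's product end.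

Charges and Wiberg bond orders are from GFN2-xTB. The saddle point carries a bond order of 0.44 for N6-C4 at the transition state and a bond order of 0.47 for C4-Cl8. Which partner supplies the electrons? The substrate has given up charge at the saddle point, and the chloromethane has taken up charge at the saddle point.

How high is the climb? Gas-phase free energy (low modes treated after Grimme, 1 atm and 298 K) is meant, measured from the isolated molecules, where nothing else is named. The origin of both geometries and energies is OrbMol v2, which is a neural network potential. The step comes out with a barrier of 42.1 kcal/mol. The blind guess of 38.0 kcal/mol for the barrier lies 4.1 kcal/mol under the calculated value. One initial conformer underlies the barrier. The potential stands in for ωB97M-V with def2-TZVPD.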